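Two bonds have to be made in `[CH:4]#[N+:1][S-:5].C/[CH:3]=[N:2]/C>>C[C@@H:3]1[S:5][N:1]=[CH:4][N:2]1C`: C4-N2 and S5-C3. You can read both straight off the labels. The step drawn here, read from left to right, is a 1,3-dipolar cycloaddition of a nitrile sulfide to an imine. Now go through the drawing with me, atom by atom. In `[CH:4]#[N+:1][S-:5]`, C4 carries one hydrogen and is triply bonded to N1, N1 carries the formal positive charge, and S5, bonded to N1, carries the formal negative charge. In `C/[CH:3]=[N:2]/C`, C3 carries a methyl group and one hydrogen and is doubly bonded to N2, which carries the second methyl group. So the chain of C4, N1 and S5 has two ends, and the double bond N2-C3 has two atoms: C4 joins N2, and S5 joins C3. You should also note what the drawing does to the bonds already there. C4-N1 is drawn triple on the left and double on the right. N2-C3 is drawn double on the left and single on the right. What you end up with is a five-membered ring, `C[C@@H:3]1[S:5][N:1]=[CH:4][N:2]1C`. In that ring, S5 stays bonded to N1 and N1 stays bonded to C4, and the two methyl groups stay on C3 and N2.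

The drawing leaves the path itself open, so walk along it with me from the reactant end. Our ground rules: the level is B3LYP-D3(BJ)/def2-SVP in the gas phase and the energies are given in electronic energy, unless something else is named; a barrier is counted from the complex of the two partners. Alongside them, bond orders are Wiberg bond orders in the IAO basis and charges are IAO charges.

Where on the path does the transition state lie? The transition state lies at 17% of the stretch of the path in which the bonds change. Keep your eye on two pairs of atoms there, C4 with N2 and S5 with C3: at 17% of the stretch of the path in which the bonds change the electronic energy at B3LYP-D3(BJ)/def2-SVP in the gas phase is 6.9 kcal/mol above the complex of the two partners, with C4-N2 at 2.05 Å (bond order 0.32), S5-C3 at 3.05 Å (0.14). How high is the barrier? The calculation finds a 6.9 kcal/mol barrier in electronic energy above the complex of the two partners at B3LYP-D3(BJ)/def2-SVP in the gas phase. Beside it stands a 9.6 kcal/mol barrier in electronic energy above the complex of the two partners at ωB97M-V/def2-TZVP//B3LYP-D3(BJ)/def2-SVP in the gas phase. Is this an early or a late transition state? The two forming bonds have made 20% of their change in bond order at the transition state, on average: by that measure (under 40% early, over 60% late) it is early; where it lies on the way, in per cent of the stretch, is another measure.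

Do C4-N2 and S5-C3 change together or one after the other? Along the path S5-C3 lags behind C4-N2. Take each bond in turn: C4-N2 reaches half of its change at 27% of the stretch of the path in which the bonds change, and S5-C3 reaches half of its change at 52% of that stretch. The path runs in one stage.

Then read the same two pairs, C4 with N2 and S5 with C3, once more: at 99% of the stretch of the path in which the bonds change the electronic energy at B3LYP-D3(BJ)/def2-SVP in the gas phase is 32.9 kcal/mol below the complex of the two partners, with C4-N2 at 1.41 Å (bond order 1.07), S5-C3 at 1.87 Å (0.93). At 99% of that stretch the path is not yet at its end: the energy there lies 4.5 kcal/mol above the minimum at the product end of the path. The step comes with a reaction energy of -37.4 kcal/mol in electronic energy between the minima at the two ends of the path at B3LYP-D3(BJ)/def2-SVP in the gas phase.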